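`[F:4][C:6][F:9].c1ccc(O[C:3]#[C:1]c2ccccc2)cc1`

Start with what you can read off the drawing. The triple bond runs between C3 and C1. C3 carries a phenoxy group through its oxygen, and C1 carries a phenyl ring. The partner is a carbene carbon, C6, with the two fluorines F4 and F9 on it and nothing else. Write the step out: `[F:4][C:6][F:9].c1ccc(O[C:3]#[C:1]c2ccccc2)cc1>>c1ccc(O[C:3]2=[C:1](c3ccccc3)[C@@:6]2([F:4])[F:9])cc1`. The step drawn here, read from left to right, is an addition of a singlet carbene to an alkyne (a cyclopropene forms). Now count what the drawing asks for. Two bonds form, C6-C3 and C6-C1, and on the right C3 and C1 are joined by a double bond. The drawn product holds a three-membered ring, with the phenoxy group and the phenyl ring still in place.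

What would you expect from these structures alone? With two bonds to form and nothing to break, one would expect a single stage over one transition state. The forecaster reasoned that the phenoxy oxygen on C3 would donate its lone pair into the triple bond and make C1 the electron-rich end. To the forecaster, the carbene was electrophilic and would seek that end with its empty orbital, so C6-C1 should change before C6-C3. The forecaster thought that the phenyl ring on C1 should add to that preference, which is probably mistaken, as a phenyl ring there tends to steer an electrophile to C3. A strongly exothermic addition of a reactive carbene should pass an early transition state. On the barrier, the forecaster judged that triple bonds should be somewhat harder to add to than double bonds, and that the oxygen-bearing alkyne should compensate.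

Now to the calculation, and first the ground rules: the level is B3LYP-D3(BJ)/def2-SVP in the gas phase and the energies are given in electronic energy, unless something else is named; a barrier is counted from the complex of the two partners. For the bonds, the bond orders are of Wiberg's kind, in the IAO basis and the charges are IAO charges.

What shape does the path take? The blind forecast that the path would run in one stage does not hold: the path runs in two stages through a single transition state, with no minimum between them. Where does the transition state lie? The transition state lies at 23% of the stretch of the path in which the bonds change. How far have the bonds come there? The blind forecast that the transition state would be early holds: judged by how far the bond changes have come at the transition state, 20% on average (under 40% early, over 60% late), the transition state is early; the per cent of the stretch says where it lies on the way, which is another measure. And how high does it stand? The calculation gives a 6.2 kcal/mol barrier in electronic energy above the complex of the two partners at ωB97M-V/def2-TZVP//B3LYP-D3(BJ)/def2-SVP in the gas phase. Beside it stands a 2.9 kcal/mol barrier in electronic energy above the complex of the two partners at B3LYP-D3(BJ)/def2-SVP in the gas phase. The blind forecast of 9.0 kcal/mol for the barrier in electronic energy above the complex of the two partners at B3LYP-D3(BJ)/def2-SVP in the gas phase came out 6.1 kcal/mol too high.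

Now look at C6-C3 and C6-C1 at the next point: at 26% of the stretch of the path in which the bonds change the electronic energy at B3LYP-D3(BJ)/def2-SVP in the gas phase is 2.8 kcal/mol above the complex of the two partners, with C6-C3 at 2.09 Å (bond order 0.31), C6-C1 at 2.56 Å (0.22). Do these two bonds change together or one after the other? The blind forecast that C6-C1 would change before C6-C3 along the path does not hold: along the path C6-C3 changes before C6-C1. C6-C3 is half changed at 36% of the stretch of the path in which the bonds change, and C6-C1 is half changed at 61% of that stretch. Stay with C6-C1 and C6-C3 for one more point: at 75% of the stretch of the path in which the bonds change the electronic energy at B3LYP-D3(BJ)/def2-SVP in the gas phase is 18.9 kcal/mol below the complex of the two partners, with C6-C3 at 1.42 Å (bond order 1.03), C6-C1 at 1.97 Å (0.59). The point at 75% of that stretch is not the path's end: its energy stands 40.0 kcal/mol above the minimum at the product end of the path. For the step as a whole, the calculation has a -58.9 kcal/mol reaction energy in electronic energy between the minima at the two ends of the path at B3LYP-D3(BJ)/def2-SVP in the gas phase.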